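Reactant end of the path, every bond as drawn on the left: `[CH:3]#[CH:6].CN(O)[NH:4][NH2:5]>>[CH2:3]=[CH2:6].[H]/[N:5]=[N:4]\N(C)O`. Two molecules sit on that left side. One is the alkyne, C3 and C6 joined by a triple bond, each carbon with one hydrogen of its own. The other is a chain of three nitrogens. N5 is the terminal nitrogen and carries two hydrogens, one of them H5. N4, in the middle, carries H4. The third nitrogen, bonded to N4, carries a methyl group and a hydroxy group, and neither group has a bond on the list of changes. H4 and H5 therefore stand on neighbouring nitrogens, and C3 and C6 are neighbouring carbons.

Now read the two sides against each other. On the right the two carbons share a double bond and carry two hydrogens each, and the nitrogen pair shares a double bond, with one hydrogen on N5. C6-H4 forms, C3-H5 forms, N4-H4 breaks, N5-H5 breaks. N4-N5 rises to a double bond. C6-C3 drops to a double bond. So both moving hydrogens go from the nitrogen pair to the carbon pair, and nothing else on the chain takes part. At the transition state H4, N4, N5, H5, C3 and C6 form a ring of six atoms.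

Open questions for later me. Where along the path does the transition state lie? How high is it? Do the bonds change together or one after the other?

Conventions, for the numbers to come: energies are given in electronic energy at B3LYP-D3(BJ)/def2-SVP in the gas phase, unless something else is named, and a barrier is counted from the complex of the two partners. Also, by bond order is meant the Wiberg bond order in the IAO basis, by charge the IAO charge.

Take the two moving hydrogens, each with one distance to its nitrogen and one to its carbon: at 24% of the stretch of the path in which the bonds change the electronic energy at B3LYP-D3(BJ)/def2-SVP in the gas phase is 28.6 kcal/mol above the complex of the two partners, with C6-H4 at 1.74 Å (bond order 0.09), C3-H5 at 1.69 Å (0.11), N4-H4 at 1.04 Å (0.82), N5-H5 at 1.05 Å (0.81).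

Next in line is the top of the climb. Where does it lie? Here the transition state comes at 48% of the stretch of the path in which the bonds change, and judged by how far the bond changes have come, the transition state is early. And its height? This saddle point carries a 38.7 kcal/mol barrier in electronic energy above the complex of the two partners at B3LYP-D3(BJ)/def2-SVP in the gas phase. Beside it stands a 48.1 kcal/mol barrier in electronic energy above the complex of the two partners at ωB97M-V/def2-TZVP//B3LYP-D3(BJ)/def2-SVP in the gas phase.

Now the question of sequence, one pair of bonds at a time. For the pair on the carbons, along the path C3-H5 and C6-H4 change together. For the pair on the nitrogens, along the path N5-H5 and N4-H4 change together. The same two pairs at the saddle point: C3-H5 and C6-H4 are about equally far along at the transition state, and at the transition state, N5-H5 and N4-H4 are about equally far along. For the two new bonds in turn, C6-H4 is half changed at 54% of the stretch of the path in which the bonds change, and C3-H5 is half changed at 52% of that stretch. For the two bonds that break, N4-H4 is half changed at 53% of that stretch, and N5-H5 is half changed at 51% of that stretch. How many stages does that make? On this count, the path has a single stage.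

One more look at the same two hydrogens, each with its two distances: at 50% of the stretch of the path in which the bonds change the electronic energy at B3LYP-D3(BJ)/def2-SVP in the gas phase is 38.4 kcal/mol above the complex of the two partners, with C6-H4 at 1.41 Å (bond order 0.39), C3-H5 at 1.38 Å (0.43), N4-H4 at 1.23 Å (0.52), N5-H5 at 1.27 Å (0.49).

At 50% of that stretch the path is not yet at its end: the energy there lies 64.2 kcal/mol above the minimum at the product end of the path. The step has a reaction energy in electronic energy between the minima at the two ends of the path at B3LYP-D3(BJ)/def2-SVP in the gas phase that comes to -25.8 kcal/mol.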